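`c1c2cccc(OCc3c(Cl)[c:1]([NH:5][C:2]([CH3:7])=[O:3])[cH:4]c(Cl)c3)c2ccn1`

Methyl C7 and carbonyl oxygen O3 sit on C2, while H5 and the dichlorinated ring, entered at C1, sit on N5. We draw the whole molecule, with its isoquinoline ether at the far edge of that ring: `c1c2cccc(OCc3c(Cl)[c:1]([NH:5][C:2]([CH3:7])=[O:3])[cH:4]c(Cl)c3)c2ccn1`. We take C2-N5 as our moving part. What happens here is a rotation around the carbon-nitrogen bond of an N-aryl amide. Which neighbour of N5 faces O3? The side of O3 is held by C1 at the start and by H5 at the end. Both geometries and energies rest on OrbMol v2 (a neural network potential).

The forecaster had the drawing, the type of step and a note on the start, and no number. It read C2-N5 as an amide bond, held partly double by the lone pair of N5 flowing into the carbonyl, and it took the start as especially well stabilised, with the ring nearly flat, the ring hydrogen on the side of C4 in weak contact with O3, and H5 leaning toward the neighbouring chlorine. It reasoned that at the end the ring, now beside methyl C7, had to twist out of plane, giving up some conjugation and both contacts, while H5 beside O3 repaid little. It therefore placed the end somewhat above the start, a little further than in an unsubstituted anilide. For the saddle point it pictured the lone pair leaving the carbonyl and N5 pyramidalising, and it judged that the electron-poor ring, already competing for that pair, weakened the amide resonance and brought the barrier below that of simple alkyl amides, with the gas phase offering no polar help to the ground state. The internal contacts of the start added a little back, the distant isoquinoline ether hardly mattered, and the axis was to stretch almost to a single bond.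

Now we open the calculation. The scale is gas-phase electronic energy, from the first minimum, except where stated. We find a saddle point 15.2 kcal/mol above the start in electronic energy. The path was traced from one initial conformer. On the barrier in electronic energy the forecaster offered 16.0 kcal/mol, which is 0.8 kcal/mol too high. We also read 15.0 kcal/mol as the free energy of activation at 298 K and one atmosphere (low modes treated after Grimme), along with 11.8 kcal/mol in electronic energy for the reverse step. Counted from the start, the final form is 3.4 kcal/mol higher in electronic energy. On the end minus the start in electronic energy the forecaster gave 4.5 kcal/mol, which is 1.1 kcal/mol too high. In free energy at 298 K the end lies at 3.9 kcal/mol against the start.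

Next we turn to the geometry. C2-N5 goes from 1.38 Å at the start to 1.45 Å in the transition structure and to 1.38 Å at the end. On the axis at the transition state the forecaster offered 1.44 Å, which is 0.01 Å too short. The torsion angle O3-C2-N5-C1 runs from about 0° through -65° at the saddle to about 180°, and at the saddle point C1 and H5 straddle the carbonyl plane and lean toward O3. The sum of the three bond angles at N5 is 360° at the start, about 345° in the transition state and 359° at the end. Just one of the two ways over the top was computed. The group joined through N5-C1 turns as well: the departure from flat about N5-C1 passes from about 0° through about 25° at the saddle to about 50°. We finish with the source of these energies. OrbMol v2 aims to copy ωB97M-V with def2-TZVPD.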